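`CC(=O)/[CH:1]=[N+:2](/C)[O-:5].c1coc([C:7]#[CH:6])c1`

Look first at what sits on the reacting atoms. C1 carries an acetyl group and one hydrogen. N2 carries a methyl group and a formal plus charge, and O5 next to it has a formal minus charge. On the other partner, C7 bears a furan ring, while C6 is the terminal alkyne carbon with its hydrogen. Here is the step as drawn: `CC(=O)/[CH:1]=[N+:2](/C)[O-:5].c1coc([C:7]#[CH:6])c1>>CC(=O)[C@H:1]1[N:2](C)[O:5][C:7](c2ccco2)=[CH:6]1`. As drawn, from left to right, this step is a 1,3-dipolar cycloaddition of a nitrone to an alkyne.

What must change? Two bonds must form, C1-C6 and O5-C7. The product holds a five-membered ring made of C1, N2, O5, C7 and C6. C1-N2 drops to a single bond, and C6-C7, drawn triple on the left, is drawn double on the right.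

How high should the climb be? The forecaster reasoned that the acetyl group would pull electron density out of the dipole. It reasoned that the furan ring would feed density into the alkyne, and that this pairing would ease the addition. The forecaster thought that bending the alkyne toward the product geometry would cost energy. And what about the whole step? The forecaster judged that trading the triple bond and the dipole for two new single bonds and a ring double bond beside the furan would release energy. It reasoned that the lost conjugation of the acetyl group with the dipole and the cost of closing the ring would trim this.

Now you can turn to the calculation. What follows is electronic energy at ωB97M-V/def2-TZVP on geometries from B3LYP-D3(BJ)/def2-SVP in the gas phase, with each barrier counted from the separated molecules, wherever nothing else is named. The calculation puts the step at an 11.9 kcal/mol barrier at ωB97M-V/def2-TZVP//B3LYP-D3(BJ)/def2-SVP in the gas phase, in electronic energy, above the separated molecules. On the height of the climb, the blind forecast of 16.0 kcal/mol for the barrier in electronic energy above the separated molecules at ωB97M-V/def2-TZVP//B3LYP-D3(BJ)/def2-SVP in the gas phase proved 4.1 kcal/mol too high.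

Take zero-point energy next, and you arrive at a 12.5 kcal/mol barrier at ωB97M-V/def2-TZVP//B3LYP-D3(BJ)/def2-SVP in the gas phase, in electronic energy with zero-point energy, above the separated molecules. The enthalpy of activation is the enthalpy of the transition state minus that of the reactants, which includes zero-point and thermal energy on top of the electronic energy. For this step you read a 12.2 kcal/mol barrier at ωB97M-V/def2-TZVP//B3LYP-D3(BJ)/def2-SVP in the gas phase, in enthalpy, above the separated molecules. Free energy comes next, and there you meet a 24.8 kcal/mol barrier at ωB97M-V/def2-TZVP//B3LYP-D3(BJ)/def2-SVP in the gas phase, in free energy (harmonic, 1 atm), above the separated molecules. Treat the low modes after Grimme and you have a 26.0 kcal/mol barrier at ωB97M-V/def2-TZVP//B3LYP-D3(BJ)/def2-SVP in the gas phase, in free energy (low modes after Grimme, 1 atm), above the separated molecules. Change the standard state and you find a 22.9 kcal/mol barrier at ωB97M-V/def2-TZVP//B3LYP-D3(BJ)/def2-SVP in the gas phase, in free energy (harmonic, 1 M), above the separated molecules. The same change with Grimme's low modes gives a 24.1 kcal/mol barrier at ωB97M-V/def2-TZVP//B3LYP-D3(BJ)/def2-SVP in the gas phase, in free energy (low modes after Grimme, 1 M), above the separated molecules.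

From where do you count? So far the zero has been the separated molecules. The two partners also form a complex at the reactant end of the path, and from that minimum you get an 18.7 kcal/mol barrier at ωB97M-V/def2-TZVP//B3LYP-D3(BJ)/def2-SVP in the gas phase, in electronic energy, above the complex of the two partners. Keep that zero, turn to the low-mode free energy, and you reach a 19.6 kcal/mol barrier at ωB97M-V/def2-TZVP//B3LYP-D3(BJ)/def2-SVP in the gas phase, in free energy (low modes after Grimme, 1 atm), above the complex of the two partners.

Where does the step lead? The path ends with a -43.5 kcal/mol reaction energy at ωB97M-V/def2-TZVP//B3LYP-D3(BJ)/def2-SVP in the gas phase, in electronic energy, between the minima at the two ends of the path. The geometry method shows a -37.5 kcal/mol reaction energy at B3LYP-D3(BJ)/def2-SVP in the gas phase, in electronic energy, between the minima at the two ends of the path. The two sides have a -52.2 kcal/mol reaction energy at ωB97M-V/def2-TZVP//B3LYP-D3(BJ)/def2-SVP in the gas phase, in electronic energy, between the separate, relaxed molecules of the two sides. The blind forecast of -38.0 kcal/mol for the reaction energy in electronic energy between the separate, relaxed molecules of the two sides at ωB97M-V/def2-TZVP//B3LYP-D3(BJ)/def2-SVP in the gas phase proved 14.2 kcal/mol too high.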